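The hydrogen member: `O=[S@@:8]1[CH2:1][CH:6]=[CH:9][CH2:7][O:3]1>>O=[S:8]=[O:3].[CH2:1]=[CH:6][CH:9]=[CH2:7]`. The 3-furyl member: `O=[S@:8]1[CH2:1][C:6](c2ccoc2)=[CH:9][CH2:7][O:3]1>>O=[S:8]=[O:3].c1cc([C:6](=[CH2:1])[CH:9]=[CH2:7])co1`.

Taken from left to right as drawn, the one reaction is a retro-hetero-Diels-Alder loss of sulfur dioxide from a sultine to a diene and so is the other.

Both members lose the same two bonds: C1-S8 and C7-O3 break. The left-hand side of each reaction is a single molecule, a six-membered ring that runs S8, C1, C6, C9, C7, O3 and closes back on S8, with a double bond between C6 and C9 and an oxygen outside the ring on S8. The right-hand side of each holds two molecules: sulfur dioxide, made up of S8, O3 and that outer oxygen, and an open-chain diene running C1, C6, C9, C7. Between the two sides, C1-C6 rises to a double bond, C9-C7 rises to a double bond and O3-S8 rises to a double bond, and C6-C9 drops to a single bond. One group is changed: the hydrogen member has a hydrogen on C6, and the 3-furyl member has a 3-furyl group on C6, bonded through a carbon of its own ring. On the left-hand side this group stands on C6, an atom whose bonds change, next to C1, which loses its bond to S8. On the right-hand side it stands on C6 as an inner carbon of the diene, between C1 and C9.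

The four reaction energies are electronic energies, computed for the gas phase; the structures of reactants and products were optimised once, at B3LYP-D3(BJ)/def2-SVP, and both levels use them; right-hand side less left-hand side, taken between the separate, relaxed molecules of the two sides: that is either member's reaction energy; a difference of 1.0 kcal/mol or less is too close to call; above that, the lower reaction energy is the more negative or less positive one.

The reaction energies at B3LYP/def2-SVP are 8.2 kcal/mol (the hydrogen member) and 11.3 kcal/mol (the 3-furyl member): the hydrogen member is lower in reaction energy by 3.1 kcal/mol.

The hydrogen member's reaction energy at B3LYP-D3(BJ)/def2-SVP amounts to 14.4 kcal/mol, the 3-furyl member's to 17.4 kcal/mol: a difference of 3.0 kcal/mol, and the hydrogen member lies lower.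

Subtracting the hydrogen member's reaction energy from the 3-furyl member's gives the energy of a formal exchange: the 3-furyl member's reaction forwards, the hydrogen member's backwards.

The shifts from B3LYP/def2-SVP to B3LYP-D3(BJ)/def2-SVP are +6.2 kcal/mol (the hydrogen member) and +6.1 kcal/mol (the 3-furyl member); the difference between the two changes by 0.1 kcal/mol, from +3.1 kcal/mol to +3.0 kcal/mol.

For 240 pairs from 221 reactions of the class, one reaction energy shifts by 7.8 kcal/mol and a pair's difference by 0.2 kcal/mol (median sizes); in eight pairs out of ten the difference changes by 0.8 kcal/mol at most; of 129 pairs with a lower member at B3LYP/def2-SVP, that member is still the lower at B3LYP-D3(BJ)/def2-SVP in 121, the other one in none, and the call is too close in 8; this pair was itself counted.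

Looking ahead to the next pair of this class, take the difference at B3LYP-D3(BJ)/def2-SVP to be its value at B3LYP/def2-SVP: within 0.8 kcal/mol of that value eight times out of ten; in 121 of the 129 ranked pairs the lower member stays the same; single reaction energies are shifted at least twice as much, 7.8 kcal/mol against 0.2 kcal/mol in the median; whether either level is right in itself, these counts do not say.

The rule, applied to this pair, misses by 0.1 kcal/mol, within the 0.8 kcal/mol allowed; the hydrogen member stays the lower member, at B3LYP/def2-SVP and at B3LYP-D3(BJ)/def2-SVP.

How often such an estimate holds was counted on some computed cases of the class; for further cases it may hold less often.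

A basis as small as def2-SVP describes oxidised sulfur poorly. B3LYP-D3(BJ)/def2-SVP puts the reaction energies too high: on the same geometries ωB97M-V/def2-TZVP gives +8.8 kcal/mol for the hydrogen member and +10.6 kcal/mol for the 3-furyl member.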